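Student: What does it mean when someone quotes the barrier for this cycloaddition?

Tutor: Start from the drawings. The diene is `C[C:1]([CH:7]=[CH2:5])=[CH2:9]`. C1 carries a methyl group, while C7, C5 and C9 carry only hydrogens. The partner is `C/[CH:6]=[CH:8]/C=O`. C6 bears a methyl group and C8 bears the aldehyde group. In the product `C[C:1]1=[CH:7][CH2:5][C@H:8](C=O)[C@@H:6](C)[CH2:9]1` C5-C8 forms and C9-C6 forms, so a six-membered carbon ring closes. C5-C7 drops to a single bond, C1-C9 drops to a single bond, C8-C6 drops to a single bond, and C7-C1 rises to a double bond.

Before any number, consider a forecast made from the structures alone. The forecaster reasoned that the methyl group on C6 would slow the addition compared with an unsubstituted enal. It reasoned that this pairing of the ends should be the electronically poorer one, which should raise the barrier somewhat, but that premise is mistaken: joining C9 to C6 is the "para" pairing, normally the electronically preferred one. The forecaster expected a strongly negative reaction energy, since two pi bonds would be traded for two sigma bonds. It thought that the lost conjugation of the enal would trim that release slightly.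

Now an energy is needed, and with it a convention: what follows is electronic energy at ωB97M-V/def2-TZVP on geometries from B3LYP-D3(BJ)/def2-SVP in the gas phase wherever nothing else is named, with each barrier counted from the separated molecules. For the climb to the endo saddle point, with its ring of six reacting atoms, the calculation finds an 18.7 kcal/mol barrier in electronic energy above the separated molecules at ωB97M-V/def2-TZVP//B3LYP-D3(BJ)/def2-SVP in the gas phase. The blind forecast of 21.5 kcal/mol for the barrier in electronic energy above the separated molecules at ωB97M-V/def2-TZVP//B3LYP-D3(BJ)/def2-SVP in the gas phase came out 2.8 kcal/mol too high. From reactants to product there is a reaction energy of -42.6 kcal/mol in electronic energy between the separate, relaxed molecules of the two sides at ωB97M-V/def2-TZVP//B3LYP-D3(BJ)/def2-SVP in the gas phase. On that quantity, the blind forecast of -39.0 kcal/mol for the reaction energy in electronic energy between the separate, relaxed molecules of the two sides at ωB97M-V/def2-TZVP//B3LYP-D3(BJ)/def2-SVP in the gas phase came out 3.6 kcal/mol too high.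

The same saddle point has other numbers attached to it: keeping the structures of the saddle point and of the minima on both sides as B3LYP-D3(BJ)/def2-SVP gave them, the barrier in electronic energy above the separated molecules in the gas phase is 11.4 kcal/mol at B3LYP-D3(BJ)/def2-SVP, 16.1 kcal/mol at B3LYP-D3(BJ)/def2-TZVP, 13.4 kcal/mol at PBE0-D3(BJ)/def2-TZVP and 18.7 kcal/mol at ωB97M-V/def2-TZVP. Against the level of the geometry itself, in electronic energy in the gas phase, the change from B3LYP-D3(BJ)/def2-SVP to B3LYP-D3(BJ)/def2-TZVP//B3LYP-D3(BJ)/def2-SVP raises the barrier, counted from the separated molecules, by 4.7 kcal/mol. Likewise, in electronic energy in the gas phase, the change from B3LYP-D3(BJ)/def2-SVP to PBE0-D3(BJ)/def2-TZVP//B3LYP-D3(BJ)/def2-SVP raises the barrier, counted from the separated molecules, by 1.9 kcal/mol. The surroundings come next: going from the gas phase to a conductor-like polarizable continuum model of toluene at B3LYP-D3(BJ)/def2-SVP, in electronic energy, moves the barrier, counted from the separated molecules, by 0.7 kcal/mol, which counts as about the same. Finally, going from the gas phase to a conductor-like polarizable continuum model of acetonitrile at B3LYP-D3(BJ)/def2-SVP, in electronic energy, raises the barrier, counted from the separated molecules, by 1.2 kcal/mol.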